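Groups at the reacting atoms, straight off the drawing of `COc1cccc([C@H:5]2[CH2:2][C:9](=O)[CH2:6]2)c1>>COc1cccc([CH:5]=[CH2:6])c1.O=[C:9]=[CH2:2]`: C5 carries one hydrogen and a benzene ring with a methoxy group meta to the attachment point, C9 carries the carbonyl oxygen, and C2 and C6 are methylene carbons, each bonded to both C5 and C9. As drawn, from left to right, this step is a [2+2] cycloreversion of a cyclobutanone to a ketene and an alkene. The left side is one molecule, the cyclobutanone `COc1cccc(C2CC(=O)C2)c1`, built on a four-membered ring. The right side is two molecules, the alkene `COc1cccc([CH:5]=[CH2:6])c1` and the ketene `O=[C:9]=[CH2:2]`. C2-C5 breaks and C6-C9 breaks, and these two ring bonds share no atom. C5-C6 rises to a double bond, the carbon-carbon double bond of the alkene, with C5 as the carbon bearing the benzene ring and one hydrogen, and C6 as the terminal methylene. C2-C9 rises to a double bond as well, so C9 ends up double-bonded to C2 on one side and to its oxygen on the other, with C2 as the terminal methylene of the ketene. Each new double bond joins a pair of atoms that already share a ring bond on the left. All energies are electronic energies in the gas phase; both levels are run on one set of geometries, from B3LYP-D3(BJ)/def2-SVP; by reaction energy is meant the difference between the separate, relaxed molecules of the two sides. This step's reaction energy is 22.2 kcal/mol at M06-2X/def2-TZVP and 24.9 kcal/mol at ωB97M-V/def2-TZVP: the reaction energy shifts by +2.7 kcal/mol. Among the 53 steps counted for this class, the median shift is +2.3 kcal/mol and eight of ten fall between +2.0 kcal/mol and +2.7 kcal/mol; among those counted, this step lies at the upper end of that span. For a further step in this class, add 2.3 kcal/mol to its reaction energy at M06-2X/def2-TZVP to estimate the one at ωB97M-V/def2-TZVP, usually to within 0.4 kcal/mol, as far as that span reaches from the median; such a margin covers the move from one level to the other and says nothing of the error left at the second. Worked on this step, 22.2 kcal/mol plus 2.3 kcal/mol makes 24.5 kcal/mol; at ωB97M-V/def2-TZVP the calculation gives 24.9 kcal/mol, a gap of 0.4 kcal/mol, inside the margin.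

How often such an estimate holds was counted on some computed cases of the class; for further cases it may hold less often.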